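Let us start with what is drawn. The reactant is `[H]/N=[C:5](/[CH:6]=[CH:7]\C)[NH:9]O`. C5 carries an imine nitrogen with its hydrogen, the nitrogen N9, and the carbon C6. N9 bears a hydrogen and a hydroxyl group. C6 is joined by a double bond to C7, and C7 carries a methyl group. The product is `C[CH:7]([CH:6]=[C:5]=N)[NH:9]O`: here N9, still with its hydroxyl group, stands on C7, next to the methyl group, and C5 is doubly bonded on both sides.

What has to happen, then? N9-C7 forms and N9-C5 breaks. C6-C7 drops to a single bond, and C5-C6 rises to a double bond. The reacting atoms N9, C5, C6 and C7 form a ring of four atoms at the transition state.

Before we look at any number, let us hear what a forecaster made of the structures alone. The forecaster reasoned that a shift of a nitrogen substituent across three carbons through so tight a cyclic arrangement should be costly. It reasoned that the lone pair on N9 might ease the bridging somewhat. The forecaster thought the cumulated product should be the poorer arrangement compared with the conjugated reactant, and that the step should therefore cost energy. From that the forecaster inferred that the transition state should be late. The forecaster pictured N9 bridging both carbons in a single cyclic array, so the two bonds to N9 should change together. It expected a path in one stage, with nothing between reactant and product but the one transition state.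

Now we walk along the path. Two conventions for the whiteboard: energies are given in electronic energy at B3LYP-D3(BJ)/def2-SVP in the gas phase, unless something else is named, and a barrier is counted from the minimum at the reactant end of the path. And for the bonds, by bond order is meant the Wiberg bond order in the IAO basis, by charge the IAO charge.

The place to stop on the way from the reactant end is the top of the profile, and what we look at there is how N9 stands between its two carbons: at 34% of the stretch of the path in which the bonds change the electronic energy at B3LYP-D3(BJ)/def2-SVP in the gas phase is 58.7 kcal/mol above the minimum at the reactant end of the path, with N9-C7 at 1.85 Å (bond order 0.57), N9-C5 at 1.54 Å (0.84). For the location of the saddle point, the blind forecast that the transition state would be late does not hold: judged by how far the bond changes have come, the transition state is early.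

How high is that top? The path's own level shows a 58.7 kcal/mol barrier in electronic energy above the minimum at the reactant end of the path at B3LYP-D3(BJ)/def2-SVP in the gas phase. On the same geometries the second functional yields a 59.0 kcal/mol barrier in electronic energy above the minimum at the reactant end of the path at ωB97M-V/def2-TZVP//B3LYP-D3(BJ)/def2-SVP in the gas phase. The blind forecast of 43.0 kcal/mol for the barrier in electronic energy above the minimum at the reactant end of the path at B3LYP-D3(BJ)/def2-SVP in the gas phase came out 15.7 kcal/mol too low.

Beyond the top, we keep our eyes on the old bond from N9 to C5 and ask where it stands once we are further toward the product end. There, at 75% of the stretch of the path in which the bonds change the electronic energy at B3LYP-D3(BJ)/def2-SVP in the gas phase is 43.7 kcal/mol above the minimum at the reactant end of the path, with N9-C7 at 1.52 Å (bond order 0.91), N9-C5 at 1.84 Å (0.41).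

Which of the two bonds to N9 moves when? In the calculation, N9-C7 reaches half of its change at 31% of the stretch of the path in which the bonds change, whereas N9-C5 reaches half of its change at 68% of that stretch. As for the sequence, the blind forecast that the two bonds would change together along the path does not hold: along the path N9-C5 lags behind N9-C7.

That leaves the form of the profile as a whole, from one end to the other. On this point the forecast that the path would run in one stage does not hold: the path runs in two stages through a single transition state, with no minimum between them.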